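How do these two molecules join into a ring, and how high is the climb?

Let us begin with what sits on the reacting atoms. Partner A is `[CH2:1]=[N+:8](C)[N-:3]C(C)=O`, which bears C1, N3 and N8, and partner B is `[CH2:7]=[CH:5]NC(C)=O`, which bears C5 and C7. In partner A, N3 carries an acetyl group, N8 carries a methyl group and a double bond to C1, and C1 has only hydrogens beside it. In partner B, C5 carries the nitrogen of an acetamido group and a double bond to C7, and C7 has only hydrogens.

The step drawn here, read from left to right, is a 1,3-dipolar cycloaddition of an azomethine imine to an alkene.

Two bonds form, C1-C5 and N3-C7. C1-N8 drops to a single bond, and C5-C7 drops to a single bond. The product as drawn holds a five-membered ring. One convention for what comes later: charges are IAO charges and bond orders are Wiberg bond orders in the IAO basis, at B3LYP-D3(BJ)/def2-SVP.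

The forecaster reasoned that the amide nitrogen would push electron density onto C7. That would make C7 a nucleophilic end. The forecaster judged that N3 would be the nucleophilic end of partner A and C1 its electrophilic end. The forecaster concluded that joining N3 to C7 and C1 to C5 would bring like ends together. It reasoned that this mismatch should push the barrier above that of a well-matched pairing. The forecaster thought the substituted carbon C5 should make C1-C5 the longer forming bond. It reasoned that N3-C7 should be the shorter one because nitrogen has the smaller covalent radius. The forecaster argued that N3-C7 should also be further along in bond order since N3 would be the most nucleophilic atom and C7 would be open.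

Now the exo transition state itself. The optimised structure has C1-C5 at 2.21 Å and N3-C7 at 2.18 Å at the transition state. For the bond between the two carbons, the forecast of 2.28 Å for C1-C5 is 0.07 Å longer than the calculated value and counts as a hit. The forecast of 2.12 Å for N3-C7 is 0.06 Å shorter than the calculated value and counts as a hit. In the finished ring the calculation has C1-C5 measuring 1.54 Å at the product end of the path and N3-C7 measuring 1.46 Å.

How far have the bonds come at that point? The bond order of C1-C5 at the transition state, 0.36, and that of N3-C7, 0.34, are about the same. The blind forecast that N3-C7 would be further along than C1-C5 at the transition state stays open: the calculation does not settle it. The two old bonds stand at a C1-N8 bond order of 1.39 at the transition state and a C5-C7 bond order of 1.50. The two forming bonds have made 36% of their change in bond order on average, and the saddle point is early. Along the path the bonds change in one stage.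

So how high is the climb? Here barriers are counted from the separated molecules; unless something else is named they are given in enthalpy, in the gas phase, at B3LYP-D3(BJ)/def2-TZVP//B3LYP-D3(BJ)/def2-SVP. The calculation arrives at a 13.2 kcal/mol barrier in enthalpy above the separated molecules at B3LYP-D3(BJ)/def2-TZVP//B3LYP-D3(BJ)/def2-SVP in the gas phase. The blind forecast of 18.0 kcal/mol for the barrier in enthalpy above the separated molecules at B3LYP-D3(BJ)/def2-TZVP//B3LYP-D3(BJ)/def2-SVP in the gas phase lies 4.8 kcal/mol over the calculated value.

What does it cost to bend each partner into shape? The electronic distortion energy of partner A at B3LYP-D3(BJ)/def2-SVP in the gas phase, 15.8 kcal/mol, is larger than that of partner B, 9.2 kcal/mol. The 15.8 kcal/mol of electronic energy to distort partner A, the 9.2 kcal/mol of electronic energy to distort partner B and the electronic interaction energy of -16.4 kcal/mol between them add up to the barrier of 8.6 kcal/mol in electronic energy above the separated molecules at B3LYP-D3(BJ)/def2-SVP in the gas phase.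

And where does the step end? It ends at a -31.9 kcal/mol reaction energy in enthalpy between the separate, relaxed molecules of the two sides at B3LYP-D3(BJ)/def2-TZVP//B3LYP-D3(BJ)/def2-SVP in the gas phase. With the geometries unchanged, a better level, ωB97M-V/def2-TZVP, gives this step a reaction energy of -42.5 kcal/mol in enthalpy.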